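The two reactants are the small imine `C=N` and the ring compound `[H]/N=C1\CC1NC`; with labels the step reads `[NH:6]=[CH2:9].[H]/N=[C:7]1\C[CH:8]1[NH:3]C>>[H]/N=[C:7](\C/[CH:8]=[N:3]/C)[CH2:9][NH2:6]`. In the imine, N6 is doubly bonded to the methylene carbon C9. In the ring compound, C7 and C8 are neighbours in a ring of three carbon atoms. C7 carries an exocyclic imine nitrogen, and C8 carries the methylamino group, whose nitrogen N3 bears the hydrogen H3. The product `[H]/N=[C:7](/[CH2:9][NH2:6])C/[CH:8]=[N:3]/C` is an open chain. Comparing the drawn structures, C9-C7 forms and N6-H3 forms, while C7-C8 breaks and N3-H3 breaks. C8-N3 rises to a double bond, and C9-N6 drops to a single bond. The reacting atoms N6, C9, C7, C8, N3 and H3 form a ring of six atoms at the transition state.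

From the structures alone, the forecaster reasoned that the amino group on C8 pushes electron density into the ring bond while the imine on C7 pulls it out. It reasoned that C7 would therefore be the nucleophilic end and would attack C9 while the ring bond lengthens. Positive character was expected to build on C8 and N3, which should leave H3 acidic, and N6 should meanwhile become basic. The forecaster concluded that carbon-carbon bond making would change before the loss of H3 from N3. The hydrogen transfer was expected to trail enough that the path over one saddle would run in two stages. For the height, the forecaster argued that opening of the small ring and its polarisation should keep the cost of the climb moderate. The forecaster judged that the energy release would push the saddle toward the reactants, but that the stretching needed in the ring bond would keep it central.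

Two conventions apply to what comes next: barriers are counted from the complex of the two partners; unless something else is named they are given in electronic energy, in the gas phase, at B3LYP-D3(BJ)/def2-SVP; bond orders are Wiberg bond orders in the IAO basis and charges are IAO charges. The place to look on the reactant side is the ring bond and the contact between the two carbon atoms: 25% into the stretch of the path in which the bonds change, the electronic energy at B3LYP-D3(BJ)/def2-SVP in the gas phase stands at 30.2 kcal/mol above the complex of the two partners; C9-C7 is 2.22 Å long (bond order 0.22), N6-H3 is 1.76 Å long (0.12), C7-C8 is 1.74 Å long (0.66), N3-H3 is 1.04 Å long (0.77). The top of the path is a barrier of 33.3 kcal/mol in electronic energy above the complex of the two partners at B3LYP-D3(BJ)/def2-SVP in the gas phase. A single-point energy on the same geometry gives a barrier of 39.8 kcal/mol in electronic energy above the complex of the two partners at ωB97M-V/def2-TZVP//B3LYP-D3(BJ)/def2-SVP in the gas phase. On the height, the blind forecast of 27.0 kcal/mol for the barrier in electronic energy above the complex of the two partners at B3LYP-D3(BJ)/def2-SVP in the gas phase lies 6.3 kcal/mol under the calculated value. Where does the saddle stand on the path? The transition state lies at 38% of the stretch of the path in which the bonds change. As to its position, the blind forecast that the transition state would be central does not hold: judged by how far the bond changes have come, the transition state is early.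

What remains to be asked is how the hydrogen travels between the two nitrogen atoms. In the calculation, along the path N3-H3 and N6-H3 change together. The blind forecast that C9-C7 would change before N3-H3 along the path stays open: the calculation does not settle it. Concerning the form of the path: the forecast that the path would run in two stages does not hold: the path runs in one stage. At the product end, the quantities to inspect are the new carbon-carbon bond, the position of H3, and the separation of the former ring neighbours: 98% into the stretch of the path in which the bonds change, the electronic energy at B3LYP-D3(BJ)/def2-SVP in the gas phase stands at 31.7 kcal/mol below the complex of the two partners; C9-C7 is 1.61 Å long (bond order 0.93), N6-H3 is 1.02 Å long (0.84), C7-C8 is 2.23 Å long (0.05), N3-H3 is 1.81 Å long (0.08).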